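The ring of atoms in which the bonds change is the one drawn in this reaction: `O=[S@:9]1[O:5][CH2:3][CH:4]=[CH:2][C@@H:1]1c1ccc(Cl)cc1>>O=[S:9]=[O:5].Clc1ccc(/[CH:1]=[CH:2]/[CH:4]=[CH2:3])cc1`. The step drawn here, read from left to right, is a retro-hetero-Diels-Alder loss of sulfur dioxide from a sultine to a diene. The ring of the reactant has six members, running S9, O5, C3, C4, C2 and C1. S9 carries a further oxygen by a double bond and is a stereocentre. C1 is a stereocentre too, and it bears the para-chlorophenyl group and one hydrogen. C3 is a methylene group bonded to O5, and C4 and C2 each bear one hydrogen and share the double bond of the ring. Two bonds break: C1-S9 and C3-O5. The C2-C4 bond drops to a single bond, while C1-C2, C4-C3 and O5-S9 each rise to a double bond. At the saddle point the reacting atoms form a ring of six atoms, exo in shape. New in the products are two separate molecules: sulfur dioxide, where S9 now bears two doubly bonded oxygens and no carbon, and an open-chain diene, whose C1 keeps the aryl group on a trans C1-C2 double bond and whose C3 is a terminal methylene free of oxygen. In this class one molecule passes through the saddle point; its barriers here are measured from the reactant at its lowest located minimum, at B3LYP-D3(BJ)/def2-SVP, gas phase, on that level's own geometries and harmonic frequencies. At absolute zero the vibrations still hold energy, the zero-point energy; its change up to the saddle point corrects the electronic barrier. In electronic energy the barrier is 17.7 kcal/mol, with zero-point energy 16.0 kcal/mol: this step's correction comes to -1.7 kcal/mol. The class is counted over 324 steps: their median correction is -1.7 kcal/mol, and four in five of them fall between -1.9 kcal/mol and -1.5 kcal/mol; the step told here lies inside that range. With only the electronic barrier of a further step in hand: take off 1.7 kcal/mol, keep 0.2 kcal/mol as margin; at least four of five counted steps lay inside. For this step the median correction gives 16.0 kcal/mol, the computed barrier 16.0 kcal/mol: a gap of 0.0 kcal/mol, inside the margin.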